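In `[CH:1]#[C:2]c1ccccn1` the alkyne carbon C2 carries the pyridine ring, joined at the ring carbon next to the ring nitrogen, and the alkyne carbon C1 carries a hydrogen. In `[CH:9]#[N+:7][CH2-:8]` the nitrogen N7 bears the formal positive charge and stands between C9, a carbon with one hydrogen, and the methylene end C8, which bears the formal negative charge. The step as drawn is `[CH:9]#[N+:7][CH2-:8].c1ccc([C:2]#[CH:1])nc1>>c1ccc([C:2]2=[CH:1][CH2:8][N:7]=[CH:9]2)nc1`. The step drawn here, read from left to right, is a 1,3-dipolar cycloaddition of a nitrile ylide to an alkyne. Two bonds form, C9-C2 and C8-C1, and they close a five-membered ring of C2, C1, C8, N7 and C9. C2-C1 is drawn as a triple bond in the alkyne and as a double bond in the product, where the pyridine ring sits on C2, and C9-N7 likewise goes from a triple to a double bond.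

The saddle point of this step and the minima on both sides were optimised at B3LYP-D3(BJ)/def2-SVP, and the other levels here are single points on those geometries. What does each of the other two levels do to the barrier of this one saddle point? How high is that barrier at each level? For the energies that come, energies are given in electronic energy at B3LYP-D3(BJ)/def2-SVP in the gas phase and a barrier is counted from the separated molecules, unless something else is named.

The first comparison concerns the dispersion term. In the calculation, at B3LYP-D3(BJ)/def2-SVP, in electronic energy, the D3(BJ) dispersion term lowers the barrier, counted from the separated molecules, by 5.2 kcal/mol. Next stands a single point with another functional and another basis set. On this saddle point, with B3LYP-D3(BJ)/def2-SVP as the reference, ωB97M-V/def2-TZVP//B3LYP-D3(BJ)/def2-SVP gives a barrier, counted from the separated molecules, that is 2.5 kcal/mol higher, in electronic energy in the gas phase.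

What remains is the height of the barrier itself, starting from the geometry's own level. Level after level on the same structures (the saddle point and the minima on both sides, from B3LYP-D3(BJ)/def2-SVP), the barrier in electronic energy above the separated molecules in the gas phase reads 5.0 kcal/mol at B3LYP-D3(BJ)/def2-SVP, 10.2 kcal/mol at B3LYP/def2-SVP and 7.5 kcal/mol at ωB97M-V/def2-TZVP.

The other end of the step is the product with its five-membered ring, set against the two separate reactants. How much energy lies between them at each level? The calculation gives a reaction energy of -95.7 kcal/mol at B3LYP-D3(BJ)/def2-SVP in the gas phase, in electronic energy, between the separate, relaxed molecules of the two sides. Next comes a reaction energy of -90.1 kcal/mol at B3LYP/def2-SVP//B3LYP-D3(BJ)/def2-SVP in the gas phase, in electronic energy, between the separate, relaxed molecules of the two sides. The third level gives a reaction energy of -98.2 kcal/mol at ωB97M-V/def2-TZVP//B3LYP-D3(BJ)/def2-SVP in the gas phase, in electronic energy, between the separate, relaxed molecules of the two sides.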